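In `COc1ccc(/[CH:1]=[CH:2]/[C:8](C)=[N+:5]=[N-:9])cc1>>COc1ccc([C@H:1]2[CH:2]=[C:8](C)[N:5]=[N:9]2)cc1` one new bond has to be made, C1-N9, and no connection between atoms is lost. In the drawing, C1-C2 drops to a single bond, C2-C8 rises to a double bond and C8-N5 drops to a single bond. N5-N9 is drawn double on both sides. In the reactant, N5 bears a formal positive charge and N9 a formal negative charge; the product bears neither. The methoxyphenyl group stays on C1 and the methyl group stays on C8. The new ring of the product has five members: C1, C2, C8, N5 and N9. As drawn, from left to right, this step is a 1,5-electrocyclisation of a vinyldiazo compound to a 3H-pyrazole.

The structures leave three things open. How high is the barrier to closing C1-N9? What is the energy between the two ends of the path? And how far do those numbers differ from level to level?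

The saddle point and the minima on both sides were optimised at B3LYP-D3(BJ)/def2-SVP, and each further level below is a single point on those geometries. The level is B3LYP-D3(BJ)/def2-SVP in the gas phase, the energies are given in electronic energy and a barrier is counted from the minimum at the reactant end of the path, unless something else is named. For the closure of C1-N9 the calculation gives a 21.8 kcal/mol barrier in electronic energy above the minimum at the reactant end of the path at B3LYP-D3(BJ)/def2-SVP in the gas phase. Alongside it stands a reaction energy that comes to -3.2 kcal/mol in electronic energy between the minima at the two ends of the path at B3LYP-D3(BJ)/def2-SVP in the gas phase.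

The basis set is the next thing to change, while the functional remains the one used for the geometries. This single point yields a 21.3 kcal/mol barrier in electronic energy above the minimum at the reactant end of the path at B3LYP-D3(BJ)/def2-TZVP//B3LYP-D3(BJ)/def2-SVP in the gas phase. The same structures return a reaction energy that comes to -3.9 kcal/mol in electronic energy between the minima at the two ends of the path at B3LYP-D3(BJ)/def2-TZVP//B3LYP-D3(BJ)/def2-SVP in the gas phase. In terms of the shift, going from B3LYP-D3(BJ)/def2-SVP to B3LYP-D3(BJ)/def2-TZVP//B3LYP-D3(BJ)/def2-SVP, in electronic energy in the gas phase, moves the barrier, counted from the minimum at the reactant end of the path, by 0.5 kcal/mol: the two values count as about the same.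

Two levels remain that change functional and basis set at once. On these geometries the step carries a 24.2 kcal/mol barrier in electronic energy above the minimum at the reactant end of the path at M06-2X/6-311+G(d,p)//B3LYP-D3(BJ)/def2-SVP in the gas phase. Its companion figure is a reaction energy that comes to -11.0 kcal/mol in electronic energy between the minima at the two ends of the path at M06-2X/6-311+G(d,p)//B3LYP-D3(BJ)/def2-SVP in the gas phase. For this level, going from B3LYP-D3(BJ)/def2-SVP to M06-2X/6-311+G(d,p)//B3LYP-D3(BJ)/def2-SVP, in electronic energy in the gas phase, raises the barrier, counted from the minimum at the reactant end of the path, by 2.4 kcal/mol.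

One level is still open. Here the step has a 22.8 kcal/mol barrier in electronic energy above the minimum at the reactant end of the path at ωB97X-D/6-311+G(d,p)//B3LYP-D3(BJ)/def2-SVP in the gas phase. Beside it comes a reaction energy that comes to -12.1 kcal/mol in electronic energy between the minima at the two ends of the path at ωB97X-D/6-311+G(d,p)//B3LYP-D3(BJ)/def2-SVP in the gas phase. For this last single point, going from B3LYP-D3(BJ)/def2-SVP to ωB97X-D/6-311+G(d,p)//B3LYP-D3(BJ)/def2-SVP, in electronic energy in the gas phase, moves the barrier, counted from the minimum at the reactant end of the path, by 1.0 kcal/mol: the two values count as about the same.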